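Look at the reactant, `CO[C:7](=O)/[N:3]=[C:5](/C)[CH:2]=O`, and see what sits on the reacting atoms. C7 is the carbonyl carbon of a methoxycarbonyl group and is bonded to N3. N3 is double-bonded to C5, which carries a methyl group and the formyl carbon C2. The products are `CO[C:7](=O)[CH:2]=O` and `C[C:5]#[N:3]`. Which bonds change between the two drawings? C7-C2 forms. C5-C2 breaks, and C7-N3 breaks. C5-N3, drawn double in the reactant, is drawn triple in the nitrile. The four reacting atoms C7, N3, C5 and C2 make up a ring of four atoms at the transition state.

What would you expect from the structures alone? The forecaster reasoned that a four-centre swap of two single bonds should be costly. It thought that acyl groups should migrate comparatively well, that C7-N3 should be a fairly weak bond, and that the nitrile should be a very stable fragment. With these reliefs the forecaster expected the barrier to remain high. On geometry, the forecaster argued that the formyl group would have to detach substantially from C5 before it could reach C7, so that C5-C2 should be strongly stretched. It also reasoned that C7 could not accept C2 while some bonding to N3 remained, so the new bond should still be long; that premise is mistaken, since a carbonyl carbon can form a new bond with its leaving group still attached. The forecaster concluded that the breaking of C5-C2 should be slightly more advanced than the making of C7-C2.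

The RGD1 data set gives the saddle point and the energies: electronic energies at B3LYP-D3/TZVP in the gas phase, each side as the set optimised it, each molecule on its own. Ours, on the set's geometries, are the bond orders (Wiberg, IAO basis) and the IAO charges, at B3LYP-D3(BJ)/def2-SVP. The set assigned the saddle point to this reaction with a trained classifier, and it reports no path followed from it at a DFT level.

How long are the three bonds at the saddle point? The optimised structure has C7-C2 at 1.91 Å and C5-C2 at 1.63 Å and C7-N3 at 2.12 Å at the transition state. On the new bond, the forecast of 2.10 Å for C7-C2 came out 0.19 Å too long. For the bond to the formyl carbon: the forecast of 2.15 Å for C5-C2 came out 0.52 Å too long.

How far has each bond come? In bond-order terms you find a C7-C2 bond order of 0.48, a C5-C2 bond order of 0.69 and a C7-N3 bond order of 0.26. The nitrogen side of the ring: C7-N3 has made 76% of its change in bond order, and C7-N3 is further along than C5-C2 at the transition state. The blind forecast that C5-C2 would be further along than C7-C2 at the transition state does not hold: at the transition state, C5-C2 is less advanced than C7-C2; by the shares of their change, 52% for C7-C2 and 28% for C5-C2. Where does that place the whole structure? On average the three forming and breaking bonds stand at 52% of their change in bond order, and the saddle point is central.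

Now, how high is the climb? The calculation gives a barrier above the reactant that comes to 80.9 kcal/mol. Set against this number, the blind forecast of 85.0 kcal/mol for the barrier came out 4.1 kcal/mol too high. How do the two sides compare? Between them stands a reaction energy of 8.8 kcal/mol. The way back from the two products has a reverse barrier above the separate products that comes to 72.1 kcal/mol.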